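Let us put the ring on the board, `O[c:6]1[n:5][c:9]([NH2:2])[nH:1][cH:4]1`, and simply read it. It is a ring of five atoms. C9 carries the amino nitrogen N2 and sits between the two ring nitrogens, N1 with its hydrogen on one side and N5 on the other. C6 carries the hydroxyl group and is bonded to N5 and to C4. C4 carries a hydrogen and is joined to N1.

Now the product, `[H]/[N:1]=[CH:4]/[C-:6](O)[N+:5]#[C:9][NH2:2]`. It is an open chain, and every hydrogen stays on the atom that held it. C9-N1 breaks, and that is the only bond that is cut. As drawn, N5 bears a formal positive charge, C6 a formal negative one, and C4-N1 rises to a double bond.

What would one expect from the drawings alone? The forecaster reasoned that the ring's cyclic delocalization would be given up entirely on opening. It thought that two opposite charges with nothing around to shield them should place the open chain high above the ring. The forecaster argued that the only gain would be the multiple bond growing between N5 and C9, and that this gain could arrive only once C9 had largely left N1. On that reasoning the saddle point was expected to look like the opened chain. The forecaster held that one cleavage with no hydrogen moving should pass over one saddle in one continuous motion. For the height, it guessed a barrier that would belong to a very demanding thermal process.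

Before we walk the path we fix our conventions: unless something else is named, an energy here is an electronic energy at B3LYP-D3(BJ)/def2-SVP in the gas phase, and a barrier is counted from the minimum at the reactant end of the path. Also, bond orders are Wiberg bond orders in the IAO basis.

The thing to watch in the molecule is the gap between C9 and N1. Near the middle of the walk, 49% into the stretch of the path in which the bonds change, the electronic energy at B3LYP-D3(BJ)/def2-SVP in the gas phase stands at 47.8 kcal/mol above the minimum at the reactant end of the path; C9-N1 is 1.97 Å long (bond order 0.58).

How high is the top? The calculation gives a barrier of 50.6 kcal/mol in electronic energy above the minimum at the reactant end of the path at B3LYP-D3(BJ)/def2-SVP in the gas phase. On the same geometries, the second method gives a barrier of 56.0 kcal/mol in electronic energy above the minimum at the reactant end of the path at ωB97M-V/def2-TZVP//B3LYP-D3(BJ)/def2-SVP in the gas phase. On the height, the blind forecast of 70.0 kcal/mol for the barrier in electronic energy above the minimum at the reactant end of the path at B3LYP-D3(BJ)/def2-SVP in the gas phase came out 19.4 kcal/mol too high.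

Where on the walk does that top stand? In the calculation, the transition state comes at 71% of the stretch of the path in which the bonds change. On its position, the blind forecast that the transition state would be late holds: judged by how far the bond changes have come, the transition state is late.

Next we look at the product end, again at the gap between C9 and N1 and at the energy that goes with it. There, 99% into the stretch of the path in which the bonds change, the electronic energy at B3LYP-D3(BJ)/def2-SVP in the gas phase stands at 49.5 kcal/mol above the minimum at the reactant end of the path; C9-N1 is 2.57 Å long (bond order 0.15).

What remains is the form of the path as a whole, and there the blind forecast that the path would run in one stage holds: the path has a single stage.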